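If one saddle point can be quoted as several different barriers, which number is the barrier?

Let us begin with the bonds: in `FC(F)(F)[CH2:8][C:7][Cl:1]>>FC(F)(F)/[CH:8]=[CH:7]/[Cl:1]` the bond H8-C7 has to be made and the bond H8-C8 has to be broken. Look at the two ends. On the left, C7 carries only C8 and Cl1, while C8 carries the trifluoromethyl group and H8. On the right, C7 also holds the former H8, and C8-C7 rises to a double bond. The trifluoromethyl group stays on C8 throughout.

The step drawn here, read from left to right, is a 1,2-shift of hydrogen in a singlet carbene.

Two things are open. How high is the saddle point between these two ends? And what becomes of that height when we change the kind of energy we count in?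

What follows is electronic energy at ωB97M-V/def2-TZVP on geometries from B3LYP-D3(BJ)/def2-SVP in the gas phase wherever nothing else is named, with each barrier counted from the reactant at its lowest located minimum. Our starting point is the bare climb, and for this step it is a barrier in electronic energy above the reactant at its lowest located minimum at ωB97M-V/def2-TZVP//B3LYP-D3(BJ)/def2-SVP in the gas phase that comes to 16.0 kcal/mol.

Now we add the vibrations, one term at a time. Zero-point energy is the vibrational energy that every molecule retains even in its lowest quantum state. With that term included, the step has a barrier in electronic energy with zero-point energy above the reactant at its lowest located minimum at ωB97M-V/def2-TZVP//B3LYP-D3(BJ)/def2-SVP in the gas phase that comes to 13.9 kcal/mol. Seen as a shift, going from electronic energy to electronic energy with zero-point energy at B3LYP-D3(BJ)/def2-SVP in the gas phase lowers the barrier, counted from the reactant at its lowest located minimum, by 2.1 kcal/mol.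

Enthalpy is the next kind, and here the step has a barrier in enthalpy above the reactant at its lowest located minimum at ωB97M-V/def2-TZVP//B3LYP-D3(BJ)/def2-SVP in the gas phase that comes to 13.7 kcal/mol. Free energy follows, with a barrier in free energy (harmonic, 1 atm) above the reactant at its lowest located minimum at ωB97M-V/def2-TZVP//B3LYP-D3(BJ)/def2-SVP in the gas phase that comes to 14.2 kcal/mol. Treating the low modes in the other way gives a barrier in free energy (low modes after Grimme, 1 atm) above the reactant at its lowest located minimum at ωB97M-V/def2-TZVP//B3LYP-D3(BJ)/def2-SVP in the gas phase that comes to 14.1 kcal/mol.

The standard state remains to be changed. The harmonic treatment then gives a barrier in free energy (harmonic, 1 M) above the reactant at its lowest located minimum at ωB97M-V/def2-TZVP//B3LYP-D3(BJ)/def2-SVP in the gas phase that comes to 14.2 kcal/mol. With the low modes treated the other way, the step has a barrier in free energy (low modes after Grimme, 1 M) above the reactant at its lowest located minimum at ωB97M-V/def2-TZVP//B3LYP-D3(BJ)/def2-SVP in the gas phase that comes to 14.1 kcal/mol.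

All of these numbers belong to one and the same saddle point, and each is correct for the kind of energy it names.

Where does the step lead, once the former H8 sits on C7?

The path ends with a reaction energy of -57.5 kcal/mol in electronic energy between the minima at the two ends of the path at ωB97M-V/def2-TZVP//B3LYP-D3(BJ)/def2-SVP in the gas phase. The geometry level returns a reaction energy of -60.9 kcal/mol in electronic energy between the minima at the two ends of the path at B3LYP-D3(BJ)/def2-SVP in the gas phase.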